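In `CN1[CH2:1][CH:2]=[C:6](c2cccc(Cl)c2)[CH2:8]1>>Cn1[cH:1][cH:2][c:6](-c2cccc(Cl)c2)[cH:8]1.[H][H]`, the H1-H8 bond has to be made, and the H1-C1 and C8-H8 bonds have to be broken.

As drawn, from left to right, this step is a loss of dihydrogen from a five-membered ring (a 1,4-elimination across the ring).

What stands on each side? The left side holds one molecule, the pyrroline `CN1CC=C(c2cccc(Cl)c2)C1`: a five-membered ring of four carbons and one nitrogen, with one carbon-carbon double bond in the ring and a chlorine-bearing benzene ring as substituent. The right side holds two molecules: the pyrrole `Cn1ccc(-c2cccc(Cl)c2)c1` and dihydrogen, `[H][H]`.

Which carbons give up the hydrogens? They are C1 and C8, the two methylene carbons of the pyrroline ring. Each of them carries two hydrogens on the left side and one on the right side.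

What becomes of the ring bonds between these carbons? The drawn double bond of the pyrroline is C2-C6, and it drops to a single bond in the Kekulé drawing of the pyrrole. C1-C2 gains double-bond character, and so does C6-C8.

What sits next to the reacting carbons? C8 is joined to C6, the ring carbon that bears the meta-chlorophenyl group. C1 is joined to C2, which bears a hydrogen. The nitrogen between C1 and C8 bears a methyl group.

A reaction energy here is the product side's energy less the reactant side's, taken between the separate, relaxed molecules of the two sides; throughout this class one molecule becomes two; geometries, harmonic frequencies and energies are all computed at B3LYP-D3(BJ)/def2-SVP in the gas phase; 298.15 K, every species an ideal gas at 1 atm. This step has an electronic reaction energy of 4.4 kcal/mol; in free energy it stands at -10.5 kcal/mol: a correction of -14.9 kcal/mol. The entropy term alone comes to -9.1 kcal/mol: two molecules move and turn freely where one did, and what was vibration is now free motion; the remaining -5.8 kcal/mol of the correction comes from zero-point energy and thermal enthalpy. For the 8,144 computed steps of whatever class in which one molecule becomes two, the largest with 24 non-hydrogen atoms, the median correction is -15.1 kcal/mol, four in five from -17.1 kcal/mol to -13.3 kcal/mol; without a class to go by, the estimate is the electronic reaction energy less 15.1 kcal/mol, give or take 2.0 kcal/mol. The margin is too narrow for some kinds of splitting, though, which take off about 18 kcal/mol. For the 210 steps counted in this class alone the correction has a median of -14.7 kcal/mol and spans -15.8 kcal/mol to -14.0 kcal/mol in four cases of five; this step's own correction lies inside that range. On a further step of the class the estimate of the reaction energy in free energy is its electronic reaction energy less 14.7 kcal/mol, give or take 1.1 kcal/mol, that range's farthest reach from its median; neither margin says how accurate a reaction energy is at this level: each measures the spread of the correction. The coarser rule, worked on this step, gives -10.7 kcal/mol where the calculation has -10.5 kcal/mol: 0.2 kcal/mol apart, inside the coarser rule's margin of 2.0 kcal/mol. With the class's median instead, 4.4 kcal/mol less 14.7 kcal/mol makes -10.3 kcal/mol, 0.2 kcal/mol away from the computed -10.5 kcal/mol, inside the class's margin of 1.1 kcal/mol; on this step neither rule is the closer.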